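What does this step do to its two molecules, and how far does its barrier depend on the kind of calculation?

Take the structures as drawn in `[H]/[N:4]=[CH:6]\CN.C[CH:3](C)[CH3:9]>>C[C:3](C)=[CH2:9].NC[CH2:6][NH2:4]`: C6 of the imine carries an aminomethyl group and one hydrogen, N4 carries one hydrogen, and C3 of isobutane carries two methyl groups besides the methyl carbon C9. In this step a carbon-hydrogen bond forms, a hydrogen-nitrogen bond forms, two carbon-hydrogen bonds break, a carbon-carbon single bond becomes a double bond and a carbon-nitrogen double bond becomes a single bond; the steps of its class, steps that start from two molecules, taken from a public data set and computed anew, all share this pattern of bonds between the same elements. In the steps of one class the same bonds change and the same ones share an atom; the members have at most 9 non-hydrogen atoms.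

Now let us go through the atoms patiently. The imine receives two hydrogens and isobutane gives them up, from two neighbouring carbons: H3 comes from the tertiary carbon C3 and H9 from the methyl carbon C9. They land on the two ends of the imine double bond. C3-H3 breaks and H3-C6 forms; C9-H9 breaks and H9-N4 forms. C6-N4 drops to a single bond, and C3-C9 rises to a double bond. At the saddle point the reacting atoms form a ring of six atoms: C3, H3, C6, N4, H9 and C9. What comes out is isobutene, `[CH2:9]=[C:3](C)C`, whose C9 is a methylene end, and ethane-1,2-diamine, `NC[CH2:6][NH2:4]`, in which C6 bears the former H3 and N4 is an amino group holding the former H9.

Gas phase, electronic energies, barriers from the separated molecules; the geometries come from B3LYP-D3(BJ)/def2-SVP. From B3LYP-D3(BJ)/def2-SVP to ωB97M-V/def2-TZVP this step's barrier goes from 42.6 kcal/mol to 52.2 kcal/mol: by +9.6 kcal/mol. Over 54 steps of the class, computed alike, that change has a median of +9.5 kcal/mol; its middle eight tenths run from +8.4 kcal/mol to +11.5 kcal/mol: this step lies inside that span. What carries over to a next step computed alike is the barrier at B3LYP-D3(BJ)/def2-SVP plus the class's median, with an allowance of 2.0 kcal/mol, as an estimate of the barrier at ωB97M-V/def2-TZVP: of the steps counted, eight of ten or more bear that out. This step's own two misses: 9.6 kcal/mol with nothing added, 0.1 kcal/mol with the median added (52.1 kcal/mol against 52.2 kcal/mol); the second is within the allowance. This step belongs to the 54 steps counted.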